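Student: Which bonds have to be made and broken in `COc1cccc([C:10]#[N+:8][CH-:7]/[CH:6]=[CH:3]\[CH3:1])c1>>COc1cccc(/[CH:10]=[N:8]/[CH:7]=[CH:6]\[CH:3]=[CH2:1])c1`?

Tutor: The bond to make is H1-C10 and the bond to break is H1-C1. As drawn, from left to right, this step is a [1,6] shift of hydrogen from a methyl group, cis to the dipole on the far carbon of the vinyl group, to the nitrile carbon of a C-vinyl nitrile ylide, giving a 2-azatriene.

In the reactant, C1 is a methyl carbon holding H1 and two further hydrogens, and it is bonded to C3. C3 is double-bonded to C6, C6 is singly bonded to C7, C7 is bonded to N8, and N8 is triple-bonded to C10. N8 bears the formal plus charge and C7 the formal minus charge. C10 carries no hydrogen; its other partner is an aryl ring with a methoxy group meta to C10. C1-C3 rises to a double bond, C3-C6 drops to a single bond, and C6-C7 rises to a double bond. In the product, C1 is a methylene end with two hydrogens, and C10 holds the former H1, the aryl ring and a double bond to N8. The product carries no formal charges.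

The barriers told here are electronic energies, all at B3LYP-D3(BJ)/def2-SVP; nothing was optimised in a solvent model: the gas-phase geometries are kept, and the energy in such a model is computed on them as they are; a barrier is counted from the reactant at its lowest located minimum. For this step the calculation gives a barrier of 11.5 kcal/mol in the gas phase and of 12.5 kcal/mol in a conductor-like polarizable continuum model of acetonitrile, and the shift is +1.0 kcal/mol. Looking at all 166 counted steps of this class, the shift of the barrier has +1.2 kcal/mol as its median and +0.8 kcal/mol to +1.5 kcal/mol as the span of eight in ten; this step, itself counted, lies within that span. For a further step that belongs to this class, its barrier in the gas phase plus 1.2 kcal/mol stands for the one in the conductor-like model of acetonitrile, the margin being 0.4 kcal/mol, the span's greatest distance from the median; what the margin covers is the shift's spread among the counted steps, not a model's error. Worked through for this step, 11.5 kcal/mol plus 1.2 kcal/mol equals 12.7 kcal/mol; the barrier computed in the conductor-like model of acetonitrile is 12.5 kcal/mol; the two lie 0.2 kcal/mol apart, inside the margin; without the 1.2 kcal/mol of the rule the gap is 1.0 kcal/mol.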